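`N#CC[N:4]=[N+:7]=[N-:2].CO/[CH:8]=[CH:3]/C`

Ring to keep in view: at the saddle point the reacting atoms N4, N7, N2, C3 and C8, taken in that sequence, form a ring of five atoms, and the whole reaction reads `N#CC[N:4]=[N+:7]=[N-:2].CO/[CH:8]=[CH:3]/C>>CO[C@H:8]1[N:4](CC#N)[N:7]=[N:2][C@@H:3]1C`.

Left side of the arrow. The chain N4, N7, N2 is an azide, with a formal plus charge drawn on N7 and a formal minus charge on N2. N4 carries a methylene group, and that methylene carries the cyano group, which stays outside the list of changing bonds. N2 carries no substituent at all. The other partner is an alkene with two carbons, C8 and C3. C8 holds a methoxy group through its oxygen, C3 holds a methyl group, and each of the two keeps one hydrogen.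

The right side of the arrow pairs them up. The chain offers two end atoms, N4 and N2, the alkene offers two carbons, and the drawing joins N4 to the methoxy carbon and N2 to the methyl carbon. So N4-C8 forms and N2-C3 forms in the same step, and N7 forms no new bond. C8-C3 drops to a single bond, and N4-N7 drops to a single bond. N7-N2 is drawn as a double bond on both sides of the arrow. The formal charges on N7 and N2 are gone from the drawn product, which has a five-membered ring with three nitrogens in a row and two carbons, both of them stereocentres as drawn. N4 now has three bonds to heavy atoms: N7, C8 and the methylene carbon. N2 is bonded only to N7 and C3. Nothing leaves; every atom of both partners ends up in the one product.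

So what does it cost to reach the saddle point?

Each number in a solvent rests on single points at the gas-phase geometries, in electronic energy at B3LYP-D3(BJ)/def2-SVP, and is set against the gas phase; the barrier is counted from the complex of the two partners; up to 0.5 kcal/mol counts as about the same. In the calculation this step carries a barrier of 18.9 kcal/mol in the gas phase. With the conductor-like model, acetonitrile lowers the barrier by 0.8 kcal/mol; toluene lowers it by 0.4 kcal/mol: the second counts as about the same as in the gas phase. N4 keeps its cyanomethyl arm throughout, and C8 keeps its methoxy group. With SMD, acetonitrile lowers the barrier by 2.2 kcal/mol; toluene lowers it by 1.9 kcal/mol. For toluene SMD leaves the barrier 1.5 kcal/mol below the conductor-like model's, the larger of the two gaps between the models. Charges are IAO charges. The labelled atoms are N4, N7 and N2 of the azide chain and C8 and C3 of the alkene as drawn: N4-C8 and N2-C3 form at them, N4-N7 drops to a single bond and C8-C3 drops to a single bond. The labelled atoms bear 0.16 e less charge, whatever its sign, at the transition state than at the reactant end of the path. Take 100 steps computed alike whose labelled atoms bear over 0.10 e less charge, signs aside, at the transition state: acetonitrile in the conductor-like model lowers the barrier in 31 of them, leaves it about the same in 36 and raises it in 33; this step is among the 31 with the lower barrier; in SMD acetonitrile lowers this step's barrier.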